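`CO[C:7]([O:2][CH2:6][C:1](c1ccccc1)=[CH2:3])=[S:5]>>CO[C:7](=[O:2])[S:5][CH2:3][C:1](c1ccccc1)=[CH2:6]`

`CO[C:7]([O:2][CH2:6][C:1](c1cccc(C#N)c1)=[CH2:3])=[S:5]>>CO[C:7](=[O:2])[S:5][CH2:3][C:1](c1cccc(C#N)c1)=[CH2:6]`

The two reactions drawn here belong to one class: read from left to right, each is a [3,3] rearrangement of an O-allylic thiono compound to the S-allylic thiolo compound, drawn as one step.

Both reactions share the same reacting framework. The carbon C7 carries a methoxy group, the double-bonded sulfur S5 and the oxygen O2, and O2 is joined through the methylene carbon C6 to C1, which stands in a double bond to the terminal methylene carbon C3. C1 also bears a benzene ring, and this ring holds the one change between the two reactants. In the phenyl member the ring carries no further group. In the 3-cyanophenyl member it carries one cyano group, meta to the ring carbon bound to C1. The cyano group therefore stands on no reacting atom and on no atom next to one: two ring bonds separate its own ring carbon from the ring carbon bound to C1.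

The drawn change is the same for both members. S5-C3 forms and O2-C6 breaks. C7-O2 rises to a double bond, C6-C1 rises to a double bond, S5-C7 drops to a single bond and C1-C3 drops to a single bond. The reacting atoms S5, C7, O2, C6, C1 and C3 form a ring of six atoms. In each product C7 carries the methoxy group, the double-bonded oxygen O2 and the single-bonded sulfur S5; S5 is joined through C3 to C1, and C6 is the terminal methylene carbon of the double bond.

Both members' barriers are counted from the reactant at its lowest located minimum; no lower barrier is named where the two lie within 1.0 kcal/mol; the barriers are told at B3LYP-D3(BJ)/def2-SVP, in the gas phase, all of them; the geometries come from B3LYP-D3(BJ)/def2-SVP for both kinds of energy, the harmonic frequencies from the same level; a free energy here means 298.15 K and an ideal gas at 1 atm for every molecule. Each member's transition state is a chair; the boat paths are not compared here. In electronic energy the calculation gives 26.3 kcal/mol for the phenyl member and 25.3 kcal/mol for the 3-cyanophenyl member; the gap, 1.0 kcal/mol, is too close to call. In free energy the barrier is 25.4 kcal/mol for the phenyl member and 24.3 kcal/mol for the 3-cyanophenyl member; the gap is 1.1 kcal/mol, and the lower barrier is the 3-cyanophenyl member's. Going from electronic energy to free energy, the barrier of the phenyl member moves by -0.9 kcal/mol, that of the 3-cyanophenyl member by -1.0 kcal/mol: the gap (the 3-cyanophenyl member's barrier less the phenyl member's) goes from -1.0 kcal/mol to -1.1 kcal/mol and so moves by 0.1 kcal/mol. Taking the counted pairs of the class together, 143 pairs of 121 reactions, 0.8 kcal/mol is the median size of a barrier's move and 0.5 kcal/mol that of a gap's; eight of ten gaps move by 1.1 kcal/mol or less; the order that is called in electronic energy, in 79 pairs, stands in free energy in 61, is turned round in none and is too close to call in 18; this pair is among those counted. For a further pair of this class, the gap in free energy is usually found within 1.1 kcal/mol of the gap in electronic energy; a barrier by itself moves by 0.8 kcal/mol in the median, more than a gap (0.5 kcal/mol) but less than twice as far; how true the harmonic treatment is lies outside these numbers. With 0.1 kcal/mol, the move of this pair's gap lies within the 1.1 kcal/mol that eight of ten keep; and an order that cannot be called in electronic energy is called in free energy: the lower barrier is the 3-cyanophenyl member's.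

How often such an estimate holds was counted on some computed cases of the class; for further cases it may hold less often.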